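Look at what is drawn on the ring, and you can place the change yourself. Here is the acetamido member, `CC(=O)N[c:3]1[cH:12][cH:8][c:7]([O:2][CH2:10][CH:5]=[CH2:13])[cH:4][cH:1]1>>CC(=O)N[C:3]1=[CH:12][C@@H:8]([CH2:13][CH:5]=[CH2:10])[C:7](=[O:2])[CH:4]=[CH:1]1`, and here is the methylsulfonyl member, `CS(=O)(=O)[c:3]1[cH:12][cH:8][c:7]([O:2][CH2:10][CH:5]=[CH2:13])[cH:4][cH:1]1>>CS(=O)(=O)[C:3]1=[CH:12][C@H:8]([CH2:13][CH:5]=[CH2:10])[C:7](=[O:2])[CH:4]=[CH:1]1`. Which bonds must change? In each, O2-C10 breaks and C8-C13 forms in the same step. What sits on those atoms? C8 carries a hydrogen, O2 stands on C7, and C10 and C13 belong to the allyl chain, the same in both members. Where, then, is the varied group? It stands on C3, across the ring from C7, and C12 lies between it and C8. You can see that it sits on no atom that gains or loses a bond, and on no neighbour of one.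

What would you expect from the structures alone? The forecaster reasoned that density pushed into the ring should make C8 a better partner for the forming bond. It reasoned that the acetamido group would give density to the ring from its nitrogen lone pair. It argued that the methylsulfonyl group would draw density away and deplete C8. The forecaster expected the acetamido member to have the lower barrier. The forecaster judged that the gap would be moderate since the process should be only modestly polar.

Unless something else is named, barriers are counted from the reactant at its lowest located minimum and given in electronic energy, in the gas phase, at ωB97M-V/def2-TZVP//B3LYP-D3(BJ)/def2-SVP. The blind forecast that the acetamido member would have the lower barrier holds: the barrier in electronic energy above the reactant at its lowest located minimum at ωB97M-V/def2-TZVP//B3LYP-D3(BJ)/def2-SVP in the gas phase for the acetamido member, 39.6 kcal/mol, is lower than that for the methylsulfonyl member, 40.7 kcal/mol. On the size of the gap, the blind forecast of 2.0 kcal/mol for the gap by which the acetamido member would lie below the other, both barriers taken in electronic energy above the reactant at its lowest located minimum at ωB97M-V/def2-TZVP//B3LYP-D3(BJ)/def2-SVP in the gas phase, came out 0.9 kcal/mol too large, which counts as a hit. What separates the two members, then? The barrier in electronic energy above the reactant at its lowest located minimum at ωB97M-V/def2-TZVP//B3LYP-D3(BJ)/def2-SVP in the gas phase of the acetamido member lies 1.1 kcal/mol below that of the methylsulfonyl member.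

Now go to the saddle point of each member. For the bonds and atoms you meet there, the charges are IAO charges and the bond orders are of Wiberg's kind, in the IAO basis, at B3LYP-D3(BJ)/def2-SVP. Ask how O2-C10 and C8-C13 stand against each other in each member. O2-C10 is further along than C8-C13 at the transition state of the acetamido member, and at the transition state of the methylsulfonyl member, C8-C13 is less advanced than O2-C10. Where on the path does the saddle point stand? The transition state is central in both members. What else can you set side by side? The two members are about the same in the mean share of their change in bond order that the two forming and breaking bonds have made, the charge on C8, the charge on O2, the charge on C10, the charge on C13 and the synchronicity, all at the transition state. And where does the step end? The reaction energy in electronic energy between the reactant and the product, each at its lowest located minimum at ωB97M-V/def2-TZVP//B3LYP-D3(BJ)/def2-SVP in the gas phase for the methylsulfonyl member, 10.7 kcal/mol, and that for the acetamido member, 9.8 kcal/mol, are about the same. And at the level used for the geometries? The barrier in electronic energy above the reactant at its lowest located minimum at B3LYP-D3(BJ)/def2-SVP in the gas phase for the acetamido member, 33.7 kcal/mol, is lower than that for the methylsulfonyl member, 34.9 kcal/mol.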